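The forecaster saw the structures, the bonds that change, and the remark that the six reacting atoms pass through a boat. It saw no energy, no length and no bond order from the calculation. The reactant is `[CH2:2]=[CH:1][O:9][C@@H:8]([CH:5]=[CH2:4])C(C)(C)C` and the product is `CC(C)(C)/C=C/CCC=O`.

What do the drawings alone say? O9 links the vinyl carbon C1 to C8, and C8 bears the tert-butyl group and the allyl carbon C5. O9-C8 breaks and C2-C4 forms. C1-O9 rises to a double bond, as does C8-C5. C2-C1 drops to a single bond, and so does C5-C4. O9, C1, C2, C4, C5 and C8 make up the ring of six.

How high should the climb be? The forecaster reasoned that a rearrangement of this kind has an intrinsic cost of its own. It expected the boat to add a penalty to that cost. The forecaster thought that the tert-butyl group and the dispersion-inclusive treatment would temper the result slightly.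

How far apart would the reacting atoms stand? The forecaster argued that the tert-butyl group on C8 would stabilise partial positive character as the bond to oxygen lengthens. It therefore expected the carbon-oxygen distance to be noticeably stretched and the carbon-carbon distance to be still long.

Where on the path would the saddle point lie? The forecaster pictured both partial bonds as developed to a similar, middling degree, so it guessed a central transition state.

Now the geometry. The optimised saddle point has a C2-C4 distance of 2.47 Å at the transition state, against a C2-C4 distance of 1.54 Å at the product end of the path. The blind forecast of 2.32 Å for C2-C4 at the transition state came out 0.15 Å too short, which counts as a hit.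

The other changing distance begins as an O9-C8 distance of 1.43 Å at the reactant end of the path, and the calculation finds an O9-C8 distance of 2.02 Å at the transition state. On this length, the forecast of 1.98 Å for O9-C8 came out 0.04 Å too short, which counts as a hit.

How far have the bonds come? A word on definitions: charges are IAO charges and bond orders are Wiberg bond orders in the IAO basis, at B3LYP-D3(BJ)/def2-SVP. Computed in this way, C2-C4 has covered 27% of the way to its product bond order at the transition state, while O9-C8 has covered 62% of the way to its product bond order. By this measure the bonds have advanced less evenly than the forecaster pictured, with O9-C8 ahead. Across the pair, on average the two forming and breaking bonds stand at 45% of their change in bond order. As to the position of the saddle point, the blind forecast that the transition state would be central holds: the transition state is central.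

What remains is the energy. For the convention, what follows is electronic energy at PBE0-D3(BJ)/def2-SVP on geometries from B3LYP-D3(BJ)/def2-SVP in the gas phase wherever nothing else is named, with each barrier counted from the reactant at its lowest located minimum. The product side lies at a reaction energy in electronic energy between the separate, relaxed molecules of the two sides at PBE0-D3(BJ)/def2-SVP//B3LYP-D3(BJ)/def2-SVP in the gas phase that comes to -17.1 kcal/mol. To reach the boat the molecule has to surmount a barrier of 32.8 kcal/mol in electronic energy above the reactant at its lowest located minimum at PBE0-D3(BJ)/def2-SVP//B3LYP-D3(BJ)/def2-SVP in the gas phase. For that height, the blind forecast of 33.0 kcal/mol for the barrier in electronic energy above the reactant at its lowest located minimum at PBE0-D3(BJ)/def2-SVP//B3LYP-D3(BJ)/def2-SVP in the gas phase came out 0.2 kcal/mol too high, which counts as a hit.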